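The bonds that have to be made and broken carry labels on their non-hydrogen atoms in the reaction as drawn: `O[C:5](O)=[O:7].O=[C:4]1[NH:9][CH:1]1O>>O=[C:4]=[N:9][CH:1](O)[C:5](O)(O)[OH:7]`. A class here gathers steps in which the same bonds change; in this step a carbon-carbon bond forms, a hydrogen-oxygen bond forms, a carbon-carbon bond breaks, a hydrogen-nitrogen bond breaks, a carbon-nitrogen single bond becomes a double bond and a carbon-oxygen double bond becomes a single bond; its fellow members are steps that start from two molecules, from a public data set, recomputed here. The class takes in which changing bonds share an atom and leaves out all else in a structure; in size the members go up to 10 non-hydrogen atoms.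

C5-C1 and O7-H9 are the two bonds that form; C1-C4 and N9-H9 are the two that break. One molecule is carbonic acid, in which C5 bears two hydroxyl groups and a double bond to O7. The other is a three-membered ring of C1, C4 and N9. In that ring, C4 is a carbonyl carbon, N9 bears H9, and C1 bears a hydroxyl group and one hydrogen. C1-C4 joins the two ring carbons, and the ring opens where this bond breaks. H9 passes from N9 to O7, C5-O7 drops to a single bond, and N9-C4 rises to a double bond. At the saddle point the reacting atoms form a ring of six atoms: C5, C1, C4, N9, H9 and O7. The product is an open chain. C4 now stands in an isocyanate group, with double bonds to N9 and to its oxygen. C1 carries the new bond to C5, and C5 bears three hydroxyl groups, one of them O7 with the former H9.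

Electronic energies in the gas phase, barriers from the separated molecules; both levels on geometries from B3LYP-D3(BJ)/def2-SVP. From B3LYP-D3(BJ)/def2-SVP to ωB97M-V/def2-TZVP this step's barrier goes from 31.5 kcal/mol to 40.6 kcal/mol: by +9.1 kcal/mol. Eight of ten of the 98 steps of its class computed alike show a move between +8.2 kcal/mol and +12.1 kcal/mol, with a median of +10.1 kcal/mol: this step lies inside that span. Take the barrier at B3LYP-D3(BJ)/def2-SVP of a next step computed alike and add the median of its class; the barrier at ωB97M-V/def2-TZVP should lie within 2.0 kcal/mol of that: it held in eight of ten or more of these steps. Taken as it is, this step's barrier at B3LYP-D3(BJ)/def2-SVP misses the one at ωB97M-V/def2-TZVP by 9.1 kcal/mol; once the median is added the distance is 1.0 kcal/mol (the sum: 41.6 kcal/mol): within the allowance. This step is itself among the 98 steps counted.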